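`[NH2:3][C@@H:10]1[C@H:9]([O:8][CH2:2][C@:1]([CH2:5]1)([CH3:4])[N:6]1Cc2c(C1)cn(S(C)(=O)=O)n2)[c:7]1c(F)ccc(F)c1`

The ring C1-C2-O8-C9-C10-C5 is the part that moves in the molecule under study: `[NH2:3][C@@H:10]1[C@H:9]([O:8][CH2:2][C@:1]([CH2:5]1)([CH3:4])[N:6]1Cc2c(C1)cn(S(C)(=O)=O)n2)[c:7]1c(F)ccc(F)c1`. No bond forms or breaks: this is a tetrahydropyran ring moving out of its chair. Each ring atom can be read off in turn. C1 is a fully substituted carbon, and it holds the methyl group C4 as well as N6. That nitrogen belongs to a bicyclic unit in which a pyrrolidine is fused to a pyrazole, and the pyrazole carries a methylsulfonyl group on its own nitrogen. C2 and C5 are methylene carbons flanking C1. O8 is the only ring heteroatom. C9, bonded to O8, holds a phenyl ring with fluorine substituents through C7, and its neighbour C10 holds the amino group N3. The source of structures and energies is OrbMol v2, which is a neural network potential. The drawing leaves several questions open. Which way do the groups on C1, C9 and C10 point at the start? Does the ring end in another chair or in a different shape? How does its pucker change along the path? What does the climb cost, and where does the end lie relative to the start? The chair is the one in which C4 on C1 is axial, N6 on C1 is equatorial, C7 on C9 is equatorial and N3 on C10 is equatorial. A chair with an axial group need not be the lower of the ring's two chairs. The potential imitates ωB97M-V in def2-TZVPD. The ring sets out as a chair and finishes as a twist-boat. The total pucker of the ring is 0.56 Å in the chair, 0.52 Å at the saddle point and 0.74 Å in the twist-boat. Barriers start from the first minimum, in gas-phase electronic energy, where nothing else is named. The step requires a climb of 8.5 kcal/mol in electronic energy to the saddle point and a barrier of 8.9 kcal/mol in free energy at 298 K, Grimme's treatment of low modes. The barrier rests on a single initial conformer. The end lies 3.6 kcal/mol above the start in electronic energy. The final minimum then faces 4.9 kcal/mol in electronic energy for the reverse step. The free energy of the step at 298 K comes to 3.7 kcal/mol. Other ways out of this chair, and the other chair, were not computed.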